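Which bonds have to be made and broken, and between which labelled atoms, in `CC(=O)[N-:6]/[N+:3](C)=[N:1]/C.CO[C:2](C)=[CH2:5]>>CO[C@@:2]1(C)[N:1](C)[N:3](C)[N:6](C(C)=O)[CH2:5]1`?

The step drawn here, read from left to right, is a 1,3-dipolar cycloaddition of an azimine to an alkene.

Two bonds form, N1-C2 and N6-C5. N1-N3 drops to a single bond, and C2-C5 drops to a single bond.

What does the azimine `C/[N:1]=[N+:3](\C)[N-:6]C(C)=O` bring to the reacting atoms? It is a chain of three nitrogens. N3 stands in the middle, with a methyl group and the formal positive charge. N6 carries an acetyl group and the formal negative charge. N1 carries a methyl group and is double-bonded to N3.

What does the alkene `[CH2:5]=[C:2](C)OC` bring? Its double bond joins C2 and C5. C2 carries a methoxy group and a methyl group, and C5 is a methylene end with two hydrogens.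

What is the product? `CO[C@:2]1(C)[CH2:5][N:6](C(C)=O)[N:3](C)[N:1]1C` is a five-membered ring with C2, N1, N3, N6 and C5 in that order, and it has no formal charges. C2 is drawn as a stereocentre.

One level serves throughout, B3LYP-D3(BJ)/def2-SVP, and the energies are electronic; each barrier stands above the separated molecules; the geometries are those optimised in the gas phase, and a solvent model enters by single-point energies on them. The path computed for this step runs through the exo saddle point. Endo and exo go by the alkene's methyl group here, and not by its ether group.

For this step a barrier of 11.0 kcal/mol in the gas phase stands beside one of 13.1 kcal/mol in a conductor-like polarizable continuum model of toluene: the change of medium shifts the barrier by +2.1 kcal/mol.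

Looking at all 203 counted steps of this class, the barrier shifts by a median of +2.3 kcal/mol, in eight of ten steps by +1.0 kcal/mol to +3.5 kcal/mol; this step is one of the counted; it lies within that span.

As for a further step of this class, the class's rule gives that step's barrier in the conductor-like model of toluene as the one in the gas phase plus 2.3 kcal/mol; the margin on that is 1.3 kcal/mol (so far does the span reach from its median); no error of a continuum model is in that margin, only the spread of the shift; the margin of this class is larger than half of its median shift (1.3 kcal/mol against 2.3 kcal/mol): in eight of ten counted steps the barrier shifts the same way, by +1.0 kcal/mol at one end and +3.5 kcal/mol at the other.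

Worked through for this step, 11.0 kcal/mol plus 2.3 kcal/mol equals 13.3 kcal/mol; the calculation in the conductor-like model of toluene gives 13.1 kcal/mol; the two lie 0.2 kcal/mol apart, inside the margin; with nothing added the gap would be 2.1 kcal/mol. This step's gas-phase barrier is better taken from ωB97M-V/def2-TZVP, which on the same geometries gives 19.7 kcal/mol.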